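`CS[C:8](=[S:5])[O:3][C@@H:9](C(C)(C)C)[CH3:2]>>CS[C:8]([SH:5])=[O:3].CC(C)(C)[CH:9]=[CH2:2]`

`CS[C:8](=[S:5])[O:3][C@@H:9](CC#N)[CH3:2]>>CS[C:8]([SH:5])=[O:3].N#CC[CH:9]=[CH2:2]`

The two reactions shown share their class: either one, taken from left to right as drawn, is a Chugaev elimination.

Both reactions share one reacting core. In the tert-butyl member and in the cyanomethyl member alike, the left-hand side is a single molecule, a xanthate ester: C8 carries a methylsulfanyl group, the doubly bonded sulfur S5 and the oxygen O3, and O3 is joined to C9. C9 also bears the methyl carbon C2, which holds the hydrogen H2. The right-hand side of each reaction has two molecules. One is a thiol in which S5 carries the former H2 and C8 carries O3 as a carbonyl oxygen; the other is an alkene with C2 and C9 as its doubly bonded carbons. The bond H2-S5 is new. C2-C9 rises to a double bond, and so does O3-C8. H2-C2 and C9-O3 are gone, and C8-S5 drops to a single bond. The one group that is changed stands on C9: a tert-butyl group in the tert-butyl member, a cyanomethyl group in the cyanomethyl member. On both sides of each reaction that group is bonded directly to C9, an atom whose bonds change. In the cyanomethyl member the cyano group stands one methylene carbon away from C9.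

For both members the reaction energy is taken between the separate, relaxed molecules of the two sides, right-hand side less left-hand side; only the medium changes; the reaction energies stay electronic and at B3LYP-D3(BJ)/def2-SVP; lower means more negative or less positive, and a lower member is named only where the two differ by more than 1.0 kcal/mol; the four numbers rest on the structures optimised in the gas phase.

In the gas phase the reaction energy of the tert-butyl member is 14.6 kcal/mol and that of the cyanomethyl member 18.7 kcal/mol, so that the tert-butyl member lies 4.1 kcal/mol lower.

The reaction energies in a conductor-like polarizable continuum model of toluene are 14.4 kcal/mol (the tert-butyl member) and 17.7 kcal/mol (the cyanomethyl member): a difference of 3.3 kcal/mol, and the tert-butyl member lies lower.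

On paper, the cyanomethyl member's reaction forwards and the tert-butyl member's backwards add up to an exchange, whose energy is the cyanomethyl member's reaction energy less the tert-butyl member's.

On going from the gas phase to the conductor-like model of toluene the reaction energy of the tert-butyl member shifts by -0.2 kcal/mol, the one of the cyanomethyl member by -1.0 kcal/mol; that takes the difference from +4.1 kcal/mol to +3.3 kcal/mol: a change of 0.8 kcal/mol.

From 92 reactions of this class 75 pairs were formed and counted: the median shift of a reaction energy is 0.6 kcal/mol in size, the median change of a difference 0.2 kcal/mol; eight in ten differences change by 0.5 kcal/mol or less; a lower member is named in the gas phase in 61 pairs; in the conductor-like model of toluene that member stays lower in 60, gives way in none, and the call is too close in 1; that count includes this pair.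

Looking ahead to the next pair of this class, estimate the difference in the conductor-like model of toluene by the one in the gas phase; eight times out of ten the two lie within 0.5 kcal/mol; the ranking is kept in 60 of 61 ranked pairs; one reaction energy alone shifts by 0.6 kcal/mol in the median, at least double the 0.2 kcal/mol of a difference; agreement between the two settings is counted; the accuracy of the continuum model is a separate matter.

In this pair the difference changes by 0.8 kcal/mol, outside the rule's 0.5 kcal/mol; in the gas phase as in the conductor-like model of toluene, the lower reaction energy belongs to the tert-butyl member.

How often such an estimate holds was counted on some computed cases of the class; for further cases it may hold less often.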